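I start at the reactant end of the path. Two separate molecules stand here. I write the step down as drawn: `C/[N+:7]([CH2-:4])=[CH:5]\[C:6](C)=O.CS[C:9]#[CH:8]>>CS[C:9]1=[CH:8][C@H:5]([C:6](C)=O)[N:7](C)[CH2:4]1`. The step drawn here, read from left to right, is a 1,3-dipolar cycloaddition of an azomethine ylide to an alkyne.

I take the left molecule. N7 carries a methyl group and a formal positive charge. C4 is a methylene end bonded to N7, and it carries the formal negative charge. C5 is bonded to N7 and holds one hydrogen. C5 also holds the acetyl group, whose carbonyl carbon is C6. Now the right molecule. C8 and C9 are the two alkyne carbons. C8 bears a hydrogen. C9 bears the sulfur of the methylthio group.

Next I compare the two sides of the arrow. C5-C8 is a new bond. C4-C9 is a new bond. That makes two bonds that form, and none that break. C8-C9 is drawn triple on the left and double on the right, and C5-N7 is drawn double on the left and single on the right. The sulfur stays on C9, the acetyl group stays on C5, and the methyl group stays on N7. I walk round the new ring: N7, C4, C9, C8, C5, and back to N7. The product has a five-membered ring.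

That settles what the structures tell me. The rest needs the calculation. I fix my terms now. Unless the sentence names something else, read every energy as electronic energy at B3LYP-D3(BJ)/def2-SVP in the gas phase and every barrier as measured from the complex of the two partners. For the bonds, the bond orders are of Wiberg's kind, in the IAO basis.

I keep my eye on two bonds: C5-C8 and C4-C9. Once 25% of the stretch of the path in which the bonds change lies behind, the electronic energy at B3LYP-D3(BJ)/def2-SVP in the gas phase has come to 4.8 kcal/mol above the complex of the two partners; C5-C8 measures 2.54 Å (bond order 0.14), C4-C9 measures 2.56 Å (0.13).

Where does the transition state lie? The transition state is reached at 36% of the stretch of the path in which the bonds change. How far have the two forming bonds come at that point? The two forming bonds have made 23% of their change in bond order at the transition state, on average: by that measure (under 40% early, over 60% late) it is early; where it lies on the way, in per cent of the stretch, is another measure. And how high is it? The calculation finds a barrier that comes to 5.5 kcal/mol above the complex of the two partners, in electronic energy at B3LYP-D3(BJ)/def2-SVP in the gas phase. Beside it stands a barrier that comes to 6.9 kcal/mol above the complex of the two partners, in electronic energy at ωB97M-V/def2-TZVP//B3LYP-D3(BJ)/def2-SVP in the gas phase.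

I go on along the path and look at C5-C8 and C4-C9 again. Once 99% of the stretch of the path in which the bonds change lies behind, the electronic energy at B3LYP-D3(BJ)/def2-SVP in the gas phase has come to 44.9 kcal/mol below the complex of the two partners; C5-C8 measures 1.63 Å (bond order 0.93), C4-C9 measures 1.56 Å (0.96). The path goes on beyond the point at 99% of that stretch: the energy there is still 19.8 kcal/mol above the minimum at the product end of the path. The step as drawn carries a reaction energy of -64.7 kcal/mol between the minima at the two ends of the path, in electronic energy at B3LYP-D3(BJ)/def2-SVP in the gas phase.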